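`C/[N+:3]([CH2-:4])=[CH:6]/C.Cl[C:9]#[CH:1]>>C[N:3]1[CH2:4][C:9](Cl)=[CH:1][C@H:6]1C`

`C/[N+:3]([CH2-:4])=[CH:6]/C.CCO[C:9]#[CH:1]>>CCO[C:9]1=[CH:1][C@@H:6](C)[N:3](C)[CH2:4]1`

The pair shown is made of two reactions of a single class: from left to right as drawn, a 1,3-dipolar cycloaddition of an azomethine ylide to an alkyne each time.

The chloro member and the ethoxy member have the same azomethine ylide on the left-hand side: N3 carries a methyl group, a methylene end C4 and a double bond to C6, and C6 carries a methyl group and a hydrogen. N3 is drawn with a positive charge, C4 with a negative one. The partner on the left is a terminal alkyne, with a hydrogen on C1 and the varied group on C9. On the right-hand side each member has one molecule, a five-membered ring of N3, C4, C9, C1 and C6. Two bonds form, C6-C1 and C4-C9, and the left-hand side has neither of them. C6-N3 drops to a single bond. C1-C9, triple on the left, is double on the right. The charges on N3 and C4 are gone. The changed group is the one on C9: a chlorine atom in the chloro member, and an ethoxy group, attached through its oxygen, in the ethoxy member. On each side it sits directly on C9, an atom whose bonds change: on the left on an alkyne carbon, on the right on the ring carbon joined to C4 and doubly bonded to C1.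

The reaction energies compared are electronic ones, from the single level B3LYP-D3(BJ)/def2-SVP; lower means more negative or less positive, and a lower member is named only where the two differ by more than 1.0 kcal/mol; right-hand side less left-hand side, taken between the separate, relaxed molecules of the two sides: that is either member's reaction energy; reactants and products keep their gas-phase structures, and the solvent model is applied to these in a single-point calculation.

Taken in the gas phase, the reaction energy is -91.4 kcal/mol in the chloro member's case and -93.4 kcal/mol in the ethoxy member's; the difference comes to 2.0 kcal/mol, and the lower value belongs to the ethoxy member.

The chloro member has a reaction energy of -89.1 kcal/mol in a conductor-like polarizable continuum model of acetonitrile, the ethoxy member one of -89.8 kcal/mol; the two differ by 0.7 kcal/mol: too close to call.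

Run the ethoxy member's reaction forwards and the chloro member's backwards, on paper: the energy of that exchange is the ethoxy member's reaction energy less the chloro member's.

The step from the gas phase to the conductor-like model of acetonitrile changes the reaction energy of the chloro member by +2.3 kcal/mol and that of the ethoxy member by +3.6 kcal/mol: the difference goes from -2.0 kcal/mol to -0.7 kcal/mol, a change of 1.3 kcal/mol.

For this class the count runs over 545 pairs, which draw on 374 reactions: one reaction energy shifts by 4.2 kcal/mol and a pair's difference by 0.8 kcal/mol (median sizes); in eight pairs out of ten the difference changes by 1.5 kcal/mol at most; for the 468 pairs that can be ranked in the gas phase, the ranking in the conductor-like model of acetonitrile is the same in 444, reversed in none and too close to call in 24; that count includes this pair.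

If a further pair from the class is to be judged, the difference in the gas phase serves as the estimate in the conductor-like model of acetonitrile, to within 1.5 kcal/mol eight times out of ten; in 444 of the 468 ranked pairs the lower member stays the same; for a single reaction energy the median shift is 4.2 kcal/mol, two times the difference's 0.8 kcal/mol or more; the counts compare one setting with the other and give no verdict on the continuum model.

In this pair the difference changes by 1.3 kcal/mol, within the rule's 1.5 kcal/mol; in the gas phase the lower reaction energy belongs to the ethoxy member; in the conductor-like model of acetonitrile the call is too close.

How often such an estimate holds was counted on some computed cases of the class; for further cases it may hold less often.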